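Start with the groups on the reacting atoms, as drawn: `[H]/[N:3]=[CH:4]\C.O=[CH:6][NH:2]O>>C[C@@H:4]([NH:3][CH:6]=O)[NH:2]O`. The steps of its class are taken from two public data sets and computed anew: those in which the same pattern of bonds between the same elements forms, breaks and changes in order. What do you have on the left of the arrow? The molecule `[H]/[N:3]=[CH:4]\C` is ethanimine. You can see N3 bearing one hydrogen and joined by a double bond to C4, and C4 bearing one hydrogen and a methyl group. The other molecule, `O=[CH:6][NH:2]O`, is a formamide with a hydroxy group on its nitrogen. Look at C6: it is a formyl carbon, with a double bond to oxygen, one hydrogen and a single bond to N2. Now look at N2: beside C6 it carries one hydrogen and the hydroxy group. Which atoms react? Four of them: C4 and N3 from the imine, N2 and C6 from the formamide. Now read across the arrow. Where does the formyl group stand? On the left you find it on N2, and on the right on N3, so N2-C6 breaks and N3-C6 forms. What becomes of N2? It gets a new bond to carbon: C4-N2 forms. In the same step, C4-N3 drops to a single bond. At the saddle point, C4, N3, C6 and N2 form a ring of four atoms. What does C6 carry through all this? Its double bond to oxygen and its hydrogen stay as drawn, and no hydrogen changes its place. What is new in the product? C4 now bears two nitrogens beside its methyl group and its hydrogen; N3 bears the formyl group and its hydrogen; N2 bears its hydrogen and its hydroxy group. Gas phase, electronic energies, barriers from the separated molecules; the geometries come from B3LYP-D3(BJ)/def2-SVP. The barrier of this step: 33.0 kcal/mol at B3LYP/def2-SVP; 27.9 kcal/mol at B3LYP-D3(BJ)/def2-SVP; the move, -5.1 kcal/mol. That move has a median of -6.7 kcal/mol in its class (106 steps computed alike) and runs from -8.1 kcal/mol to -5.1 kcal/mol in eight of ten: this step lies at the upper edge of that span. Add the class's median to a barrier at B3LYP/def2-SVP: in eight of ten or more of these steps the sum lay within 1.6 kcal/mol of the barrier at B3LYP-D3(BJ)/def2-SVP; on a next step of the class allow for as much. On this step itself 33.0 kcal/mol with the median added gives 26.3 kcal/mol, 1.6 kcal/mol from the 27.9 kcal/mol at B3LYP-D3(BJ)/def2-SVP: within that allowance; taken as it is, the barrier at B3LYP/def2-SVP misses that at B3LYP-D3(BJ)/def2-SVP by 5.1 kcal/mol; this step is itself among the 106 steps counted.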